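`[CH2:4]=[N+:5]=[N-:8].CC(=O)OC[C:9]1=[CH:2]CCCC1`

Start with the ring of reacting atoms at the saddle point: five atoms, C4, N5, N8, C9 and C2, in the step `[CH2:4]=[N+:5]=[N-:8].CC(=O)OC[C:9]1=[CH:2]CCCC1>>CC(=O)OC[C@:9]12CCCC[C@H:2]1[CH2:4][N:5]=[N:8]2`. The step drawn here, read from left to right, is a 1,3-dipolar cycloaddition of a diazo compound to an alkene. As a synthetic chemist I read the drawing before I look at any energy. The diazo compound `[CH2:4]=[N+:5]=[N-:8]` has a methylene end, C4, then N5 with a formal plus charge, then N8 with a formal minus charge. The alkene `CC(=O)OC[C:9]1=[CH:2]CCCC1` is a six-membered carbocycle with its double bond between C9 and C2. C9 carries a methylene group that ends in the acetate ester, and C2 carries a hydrogen. Two bonds form, C4-C2 and N8-C9. C2-C9 drops to a single bond, and C4-N5 drops to a single bond as well. The product `CC(=O)OC[C@:9]12CCCC[C@H:2]1[CH2:4][N:5]=[N:8]2` keeps the six-membered carbocycle and has a new five-membered ring fused to it at C9 and C2.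

That much comes from the drawing. The saddle point and the minima on both sides were optimised at B3LYP-D3(BJ)/def2-SVP in the gas phase. Every other level in this text is a single point on those structures. How high is the barrier? What does moving to another level do to that number, and what does each level give for the whole step? For what comes next, energies are given in electronic energy at B3LYP-D3(BJ)/def2-SVP in the gas phase and a barrier is counted from the separated molecules, unless something else is named.

Begin with the level that shares its basis set with the geometry's level. Set against B3LYP-D3(BJ)/def2-SVP, ωB97X-D/def2-SVP//B3LYP-D3(BJ)/def2-SVP raises the barrier, counted from the separated molecules, by 3.3 kcal/mol; both barriers are in electronic energy in the gas phase. Next comes a change of basis set alone. Set against B3LYP-D3(BJ)/def2-SVP, ωB97X-D/6-311+G(d,p)//B3LYP-D3(BJ)/def2-SVP raises the barrier, counted from the separated molecules, by 3.9 kcal/mol; both barriers are in electronic energy in the gas phase. The third single point changes both functional and basis set. Set against B3LYP-D3(BJ)/def2-SVP, M06-2X/def2-TZVP//B3LYP-D3(BJ)/def2-SVP raises the barrier, counted from the separated molecules, by 6.2 kcal/mol; both barriers are in electronic energy in the gas phase.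

Those are differences, and anyone planning a reaction also wants the barriers themselves, in the same order. The optimisation level stands at a 13.9 kcal/mol barrier above the separated molecules, in electronic energy at B3LYP-D3(BJ)/def2-SVP in the gas phase. The same saddle point then carries a 17.2 kcal/mol barrier above the separated molecules, in electronic energy at ωB97X-D/def2-SVP//B3LYP-D3(BJ)/def2-SVP in the gas phase. Next in line is a 17.8 kcal/mol barrier above the separated molecules, in electronic energy at ωB97X-D/6-311+G(d,p)//B3LYP-D3(BJ)/def2-SVP in the gas phase. The third single point gives a 20.1 kcal/mol barrier above the separated molecules, in electronic energy at M06-2X/def2-TZVP//B3LYP-D3(BJ)/def2-SVP in the gas phase.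

What of the two ends of the step, with the alkene and the diazo compound on one side and the fused product on the other? The calculation puts the step at a -32.7 kcal/mol reaction energy between the separate, relaxed molecules of the two sides, in electronic energy at B3LYP-D3(BJ)/def2-SVP in the gas phase. The first single point comes to a -40.3 kcal/mol reaction energy between the separate, relaxed molecules of the two sides, in electronic energy at ωB97X-D/def2-SVP//B3LYP-D3(BJ)/def2-SVP in the gas phase. Next in the same order stands a -38.5 kcal/mol reaction energy between the separate, relaxed molecules of the two sides, in electronic energy at ωB97X-D/6-311+G(d,p)//B3LYP-D3(BJ)/def2-SVP in the gas phase. For the third single point the figure is a -33.6 kcal/mol reaction energy between the separate, relaxed molecules of the two sides, in electronic energy at M06-2X/def2-TZVP//B3LYP-D3(BJ)/def2-SVP in the gas phase.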